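Let us begin with the frontier orbitals of the two molecules on the board, and name them at once: partner A is `[CH:6]#[C:8]C(C)(C)CC`, which bears C6 and C8, and partner B is `C[B:7](C)[Cl:3]`, which bears Cl3 and B7. Partner A brings the HOMO of partner A at -7.3 eV at B3LYP-D3(BJ)/def2-SVP and the LUMO of partner A at 1.3 eV at B3LYP-D3(BJ)/def2-SVP. Partner B brings the HOMO of partner B at -7.8 eV at B3LYP-D3(BJ)/def2-SVP and the LUMO of partner B at -0.7 eV at B3LYP-D3(BJ)/def2-SVP. Which filled orbital should we pair with which empty one? The gap from the HOMO of partner B to the LUMO of partner A at B3LYP-D3(BJ)/def2-SVP, 9.2 eV, is larger than the gap from the HOMO of partner A to the LUMO of partner B at B3LYP-D3(BJ)/def2-SVP, 6.6 eV.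

Now the whole step goes on the board: `CCC(C)(C)[C:8]#[CH:6].C[B:7](C)[Cl:3]>>CCC(C)(C)/[C:8](=[CH:6]/[Cl:3])[B:7](C)C`. The step drawn here, read from left to right, is a haloboration of an alkyne, boron and the halogen adding to one side over four centres.

Let us read the drawing slowly. C6 is the terminal alkyne carbon and keeps its hydrogen. C8 is the inner alkyne carbon, and its neighbour is a carbon bearing two methyl groups and an ethyl group. B7 carries two methyl groups besides Cl3. Two bonds form, C8-B7 and C6-Cl3, and one breaks, B7-Cl3, while C8-C6 goes from triple in the drawing of partner A to double in the product. That leaves us several open questions. How far has each bond travelled at the saddle point? Where does charge go? What does the climb cost, and where does the step end?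

Take the geometry to begin with: the optimised saddle point has lengths of 1.76 Å for C8-B7 and 2.43 Å for C6-Cl3 and 2.02 Å for B7-Cl3 at the transition state. To compare bonds we need a common scale, and here by bond order is meant the Wiberg bond order in the IAO basis, by charge the IAO charge, at B3LYP-D3(BJ)/def2-SVP. On that scale we read C8-B7 with a bond order of 0.58 at the transition state, C6-Cl3 with a bond order of 0.24 and B7-Cl3 with a bond order of 0.73. Which of the two new bonds has come further? C8-B7 is further along than C6-Cl3 at the transition state. In terms of progress, C8-B7 has made 61% of its change in bond order at the transition state, and C6-Cl3 has made 24% of its change in bond order. For the bond being broken, B7-Cl3 has made 40% of its change in bond order. Where on the path does this put us? The transition state is central, and the path runs in one stage.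

Which way does charge flow on the way there? In the calculation, partner A has given up 0.28 e of charge at the transition state, and partner B has taken up 0.28 e of charge at the transition state. At the terminal carbon we set side by side C6 with a charge of -0.25 e at the reactant end of the path and C6 with a charge of -0.02 e at the transition state.

How high is the climb? Before we write any height down, we fix the convention: energies are given in electronic energy at ωB97M-V/def2-TZVP//B3LYP-D3(BJ)/def2-SVP in the gas phase and a barrier is counted from the complex of the two partners, unless something else is named. The calculation gives a barrier of 24.3 kcal/mol above the complex of the two partners, in electronic energy at ωB97M-V/def2-TZVP//B3LYP-D3(BJ)/def2-SVP in the gas phase. What does it cost to bend each partner into its saddle-point shape? The electronic distortion energy of partner A at B3LYP-D3(BJ)/def2-SVP in the gas phase, 16.7 kcal/mol, is smaller than that of partner B, 28.9 kcal/mol. Against those two costs stands an electronic interaction energy of -28.1 kcal/mol between the two distorted partners at the transition state at B3LYP-D3(BJ)/def2-SVP in the gas phase.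

Where does the step end? The path closes with a reaction energy that comes to -3.2 kcal/mol between the minima at the two ends of the path, in electronic energy at ωB97M-V/def2-TZVP//B3LYP-D3(BJ)/def2-SVP in the gas phase.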